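`N#C[C:8]#[C:1][CH2:7][B:9]1OCCO1.FC[CH:6]=[O:2]`

Six atoms, C8, C1, C7, B9, O2 and C6, make up the ring in which the bonds of this step change: `N#C[C:8]#[C:1][CH2:7][B:9]1OCCO1.FC[CH:6]=[O:2]>>N#C[C:8](=[C:1]=[CH2:7])[C@H:6](CF)[O:2][B:9]1OCCO1`. As drawn, from left to right, this step is a propargylboration of an aldehyde, in which the far end of the triple bond takes the carbonyl carbon over a ring of six. Partner A is `N#C[C:8]#[C:1][CH2:7][B:9]1OCCO1`, which bears C1, C7, C8 and B9, and partner B is `[O:2]=[CH:6]CF`, which bears O2 and C6.

In partner A, boron sits in a five-membered ring with two oxygen atoms and two carbon atoms. Outside that ring, B9 carries the methylene carbon C7. C7 is joined to C1, one end of the triple bond, and C8 at the other end bears the cyano group. In partner B, the carbonyl carbon C6 bears a hydrogen atom and a fluoromethyl group. Reading the two sides of the drawing against each other, C8-C6 and B9-O2 form and C7-B9 breaks. Meanwhile C1-C7 rises to a double bond, C8-C1 drops to a double bond and O2-C6 drops to a single bond.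

Bond orders are Wiberg bond orders in the IAO basis and charges are IAO charges, at B3LYP-D3(BJ)/def2-SVP. How far has each of the three forming and breaking bonds come at the transition state, and does boron take up the carbonyl oxygen ahead of the new carbon-carbon bond? The saddle point, with a single imaginary frequency of 339i cm-1, shows lengths of 2.22 Å for C8-C6 and 1.51 Å for B9-O2 and 1.81 Å for C7-B9 at the transition state. For the new bond to oxygen, B9-O2 has covered 66% of the way to its product bond order. On the carbon side, C8-C6 has covered 31% of the way to its product bond order. At the boron-carbon bond, C7-B9 has covered 38% of the way to its product bond order. As for the sequence, along the path C8-C6 lags behind B9-O2, and along the path C7-B9 and C8-C6 change together. In the calculation, the saddle point is central, and the path has a single stage.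

Which partner gives electrons on the way to this point? Partner B has given up 0.14 e of charge at the transition state, and partner A has taken up 0.14 e of charge at the transition state.

How high is the climb? Energies are given in free energy (harmonic, 1 atm) at ωB97M-V/def2-TZVP//B3LYP-D3(BJ)/def2-SVP in the gas phase and a barrier is counted from the separated molecules, unless something else is named. The calculation gives a barrier of 26.2 kcal/mol at ωB97M-V/def2-TZVP//B3LYP-D3(BJ)/def2-SVP in the gas phase, in free energy (harmonic, 1 atm), above the separated molecules.

What does it cost, in electronic energy, to bend each partner into shape, and what does their interaction return? The 49.0 kcal/mol of electronic energy to distort partner A, the 10.1 kcal/mol of electronic energy to distort partner B and the electronic interaction energy of -55.9 kcal/mol between them add up to the barrier of 3.2 kcal/mol in electronic energy above the separated molecules at B3LYP-D3(BJ)/def2-SVP in the gas phase.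

Where does the step end? In the calculation, it closes with a reaction energy of -23.4 kcal/mol at ωB97M-V/def2-TZVP//B3LYP-D3(BJ)/def2-SVP in the gas phase, in free energy (harmonic, 1 atm), between the separate, relaxed molecules of the two sides.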